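How high is the barrier for this ring closure, and how much does the number depend on the surroundings it is calculated for?

Let us begin with what sits on each reacting atom in `CC[N+:5](=[CH2:6])[O-:7].FC(F)(F)[C:1]#[CH:9]>>CC[N:5]1[CH2:6][CH:9]=[C:1](C(F)(F)F)[O:7]1`. N5 carries the ethyl group and a formal positive charge. It is joined to two other labelled atoms: C6, a methylene end tied to it by a double bond, and O7, tied to it by a single bond and bearing a formal negative charge. You can therefore read C6, N5 and O7 as a chain of three atoms, with N5 in the middle. In the other molecule, C1 and C9 are the two ends of a triple bond. C1 carries the trifluoromethyl group, and C9 carries a single hydrogen.

Now read across the arrow. Nothing leaves: every atom of both molecules is still there in the product. The two ends of the chain have each found a new neighbour, with C6 bonded to C9 and O7 bonded to C1. Two bonds form, C6-C9 and O7-C1, and they form in the same step. In the product, a ring of five atoms runs from N5 through C6, C9, C1 and O7 and back to N5. The trifluoromethyl group now stands on the ring carbon next to O7, and the hydrogen-bearing C9 stands next to C6. Neither N5 nor O7 carries a formal charge any more. At the transition state, the reacting atoms form a ring of five atoms.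

No structure was relaxed in a solvent: each number there rests on single points at the gas-phase geometries and is set against the gas phase; energies are electronic, at B3LYP-D3(BJ)/def2-SVP, the barrier counted from the complex of the two partners; 0.5 kcal/mol or less counts as about the same.

For this ring closure the calculation finds a barrier of 9.3 kcal/mol in the gas phase.

The bonds to the trifluoromethyl group and the ethyl group stay as drawn on both sides of the arrow.

With the conductor-like model, acetonitrile raises the barrier by 1.2 kcal/mol; toluene raises it by 0.7 kcal/mol.

C6 bears two hydrogens on both sides of the arrow, and C9 bears one.

With SMD, acetonitrile raises the barrier by 0.6 kcal/mol; toluene raises it by 0.2 kcal/mol: the second counts as about the same as in the gas phase.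

For acetonitrile SMD leaves the barrier 0.6 kcal/mol below the conductor-like model's, the larger of the two gaps between the models.

The charges are IAO charges.

The labelled atoms are the methylene carbon C6, N5 and O7 of the one molecule and the triple-bond carbons C1 and C9 of the other; at them C6-C9 and O7-C1 form, C6-N5 drops to a single bond and C9-C1 drops to a double bond.

The labelled atoms bear 0.21 e less charge, whatever its sign, at the transition state than at the reactant end of the path.

Take 100 steps computed alike whose labelled atoms bear over 0.10 e less charge, signs aside, at the transition state: acetonitrile in the conductor-like model lowers the barrier in 31 of them, leaves it about the same in 36 and raises it in 33; this step is among the 33 with the higher barrier; in SMD acetonitrile raises this step's barrier.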